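Start with the groups on the reacting atoms, and read them straight off the drawing: `FC(F)(F)O[c:6]1nc[cH:4][n:5][n:7]1.Clc1ccc(C[C:1]#[CH:2])cc1>>FC(F)(F)O[c:6]1nc[cH:4][cH:2][c:1]1Cc1ccc(Cl)cc1.[N:5]#[N:7]`. The ring on the left has six atoms. C6 carries the trifluoromethoxy group and is bonded to N7. C4, on the other side, carries a hydrogen and is bonded to N5, and N5 and N7 are bonded to each other. Now the alkyne. C2 is its terminal carbon, with a hydrogen on it, and C1 carries a methylene group that links it to the chlorophenyl ring.

Compare the two sides and you can count what must change. C6-C1 and C4-C2 form, C6-N7 and N5-C4 break, and N5 and N7 leave the ring as dinitrogen. You can also read where the groups end up: in the drawn product, C1 with its methylene group stands next to C6 with its trifluoromethoxy group, and C2 stands next to C4.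

The step drawn here, read from left to right, is a Diels-Alder reaction of a triazine or pyridazine with an alkyne in which dinitrogen leaves in the same kinetic step. From the saddle point the path followed at this level leads down to the aromatic ring and dinitrogen and passes the bicyclic adduct's geometry without stopping at a minimum.

Let us walk along the path, and keep your eye on the labelled atoms. One convention for the energies: what follows is electronic energy at B3LYP-D3(BJ)/def2-SVP in the gas phase, with each barrier counted from the complex of the two partners, wherever nothing else is named. Charges are IAO charges and bond orders are Wiberg bond orders in the IAO basis.

Look at C6 and C4 in the ring, and at C1 and C2 on the alkyne: once 2% of the stretch of the path in which the bonds change lies behind, the electronic energy at B3LYP-D3(BJ)/def2-SVP in the gas phase has come to 21.5 kcal/mol above the complex of the two partners; C6-C1 measures 2.56 Å (bond order 0.08), C4-C2 measures 2.36 Å (0.12), C6-N7 measures 1.34 Å (1.35), N5-C4 measures 1.35 Å (1.41).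

Where does the transition state lie? The transition state lies at 17% of the stretch of the path in which the bonds change. The four forming and breaking bonds have made 20% of their change in bond order at the transition state, on average: by that measure (under 40% early, over 60% late) it is early; where it lies on the way, in per cent of the stretch, is another measure.

And how high is it? The calculation gives a barrier of 29.4 kcal/mol in electronic energy above the complex of the two partners at B3LYP-D3(BJ)/def2-SVP in the gas phase. Beside that stands a barrier of 31.3 kcal/mol in electronic energy above the complex of the two partners at ωB97M-V/def2-TZVP//B3LYP-D3(BJ)/def2-SVP in the gas phase.

Now you have four bonds to compare. Do they change together or one after the other? Along the path C6-N7 lags behind C4-C2, and along the path N5-C4 lags behind C6-C1. Along the path N5-C4 and C6-N7 change together. For the two new bonds, C6-C1 is half changed at 35% of the stretch of the path in which the bonds change, and C4-C2 is half changed at 28% of that stretch. For the two ring bonds, C6-N7 is half changed at 65% of that stretch, and N5-C4 is half changed at 65% of that stretch. The path runs in two stages through a single transition state, with no minimum between them.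

Go on now to C6-N7 and N5-C4, the two bonds that hold N5 and N7 in the ring: once 74% of the stretch of the path in which the bonds change lies behind, the electronic energy at B3LYP-D3(BJ)/def2-SVP in the gas phase has come to 25.4 kcal/mol below the complex of the two partners; C6-C1 measures 1.47 Å (bond order 1.08), C4-C2 measures 1.46 Å (1.15), C6-N7 measures 1.82 Å (0.49), N5-C4 measures 1.82 Å (0.51).

From the point at 74% of that stretch the energy has 68.6 kcal/mol yet to fall to the minimum at the product end of the path. The calculation finds a reaction energy of -94.0 kcal/mol in electronic energy between the minima at the two ends of the path at B3LYP-D3(BJ)/def2-SVP in the gas phase.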